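Let us start with what is drawn on the board. One partner is `[CH2:8]=[CH:6][CH:2]=[O:9]`, a chain of four reacting atoms: the methylene end C8, then C6, then C2, then the oxygen O9. C2 carries the aldehyde hydrogen and nothing else. The other partner is `[CH2:7]=[CH:3]OCC`: C3 bears the ethoxy group, and C7 is a bare methylene end. In the product `CCO[C@H:3]1[CH2:8][CH:6]=[CH:2][O:9][CH2:7]1` we see a ring of six atoms with O9 in it, and the ethoxy group still sits on C3. Reading across, C8-C3 forms and O9-C7 forms. C8-C6 drops to a single bond, C2-O9 drops to a single bond, C3-C7 drops to a single bond, and C6-C2 rises to a double bond. At the saddle point the reacting atoms make a ring of six, in the endo arrangement.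

What would we write down without a computer? The forecaster reasoned that the aldehyde chain is the electron-poor four-atom partner and that the ethoxy group feeds electron density into the alkene. It reasoned that such a matched pair should climb less than an all-carbon pair of unactivated partners. For the reaction energy, the forecaster argued that two pi bonds are exchanged for two sigma bonds, and that giving up the strong carbonyl pi bond should make the step less exothermic than an all-carbon ring closure. It pictured the new ring as a relaxed one.

Now we need a convention: energies are given in electronic energy at ωB97M-V/def2-TZVP//B3LYP-D3(BJ)/def2-SVP in the gas phase, unless something else is named, and a barrier is counted from the separated molecules. For the climb to the saddle point we write a 31.7 kcal/mol barrier in electronic energy above the separated molecules at ωB97M-V/def2-TZVP//B3LYP-D3(BJ)/def2-SVP in the gas phase. On the height of that climb: the blind forecast of 19.0 kcal/mol for the barrier in electronic energy above the separated molecules at ωB97M-V/def2-TZVP//B3LYP-D3(BJ)/def2-SVP in the gas phase was 12.7 kcal/mol too low. The blind forecast of -26.0 kcal/mol for the reaction energy in electronic energy between the separate, relaxed molecules of the two sides at ωB97M-V/def2-TZVP//B3LYP-D3(BJ)/def2-SVP in the gas phase was 0.6 kcal/mol too high, which counts as a hit.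

Next question: from where do we count? The two partners can form a complex on their way in, and from that zero the same saddle point shows a 34.0 kcal/mol barrier in electronic energy above the complex of the two partners at ωB97M-V/def2-TZVP//B3LYP-D3(BJ)/def2-SVP in the gas phase.

Then we keep the geometries and change the level. Side by side, the barrier in electronic energy above the separated molecules in the gas phase, always with the saddle point and the minima on both sides as optimised at B3LYP-D3(BJ)/def2-SVP, comes to 25.0 kcal/mol at B3LYP-D3(BJ)/def2-SVP, 24.3 kcal/mol at B3LYP-D3(BJ)/6-31G(d), 27.4 kcal/mol at M06-2X/6-31G(d), 22.8 kcal/mol at PBE0-D3(BJ)/def2-SVP and 31.7 kcal/mol at ωB97M-V/def2-TZVP. Taking the geometry's own level as the reference, set against B3LYP-D3(BJ)/def2-SVP, M06-2X/6-31G(d)//B3LYP-D3(BJ)/def2-SVP raises the barrier, counted from the separated molecules, by 2.4 kcal/mol, both in electronic energy in the gas phase. In the other direction, set against B3LYP-D3(BJ)/def2-SVP, PBE0-D3(BJ)/def2-SVP//B3LYP-D3(BJ)/def2-SVP lowers the barrier, counted from the separated molecules, by 2.2 kcal/mol, both in electronic energy in the gas phase.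

The medium comes at the end. For the polar one, going from the gas phase to a conductor-like polarizable continuum model of acetonitrile at B3LYP-D3(BJ)/def2-SVP, in electronic energy, raises the barrier, counted from the separated molecules, by 1.4 kcal/mol. With the second model of that solvent, going from the gas phase to the SMD (solvation model based on density) continuum model of acetonitrile at B3LYP-D3(BJ)/def2-SVP, in electronic energy, moves the barrier, counted from the separated molecules, by 0.6 kcal/mol, which counts as about the same.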